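Here is our step on the board: `[RhH2+:3]<-1<-2(<-[OH]C)(<-[P:6](c3ccccc3)(CC[P:2]2(c2ccccc2)c2ccccc2)c2ccccc2)<-[CH:4](=[CH2:1]1)C[C@H]1[C@@H]2[C@@H](OC1=O)CCC2>>[RhH+:3]<-1(<-[P:6](CC[P:2]1(c1ccccc1)c1ccccc1)(c1ccccc1)c1ccccc1)([C@H:4]([CH3:1])C[C@@H]1C(=O)O[C@H]2CCC[C@@H]21)<-[OH]C`. Behind both energies and geometries stands a neural network potential, OrbMol v2. We start at the cyclopentane, cross its fused lactone ring, and step from the ring carbon beside the carbonyl through a methylene link to C4. C4 is doubly bonded to the terminal C1, and that pair sits side-on on Rh3. An arrow shows a ligand atom that lends electrons to the metal, and arrows from neighbouring carbons stand together for one side-on hold. Rh3 also carries H3 and one further hydrogen. In the starting complex Rh3 carries bis(diphenylphosphino)ethane and methanol. At the start the alkene is already lined up with the bond from Rh3 to H3. The whole holds one positive charge overall, and no counterion was included. The drawing shows an insertion of an alkene into one rhodium-hydrogen bond of a cationic dihydride. On the far side of the step, C4 holds Rh3 through a single bond. At the end H3 and C1 are held by Rh3 in an agostic contact, which the drawing does not show.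

The forecaster, given the drawing, the kind of step and a note on the starting form, and no number, took the metal for a crowded, electron-poor cationic centre whose poor back-donation left the alkene weakly held, polarized and primed for hydride transfer. It reasoned that the alignment of the alkene with the metal-hydrogen bond asked for little reorganization on the way to a four-centred saddle point. It judged the secondary alkyl less favourable than a primary one, as the lactone-bearing side chain sat near the phenyl groups on phosphorus, and took that crowding to push the barrier up slightly and trim the energy released. Against this it weighed the other hydride, a strong donor, and the intrinsic ease of hydrogen migration, and it settled on a modest barrier. It counted a strong carbon-hydrogen bond and a metal-carbon sigma bond gained for a weak alkene bond and a metal-hydrogen bond lost, with the open site partly filled by an agostic contact or by the lactone, and it called the step clearly downhill. It pictured a fairly early but genuinely bonded transfer, with Rh3-H3 stretching only partway by the saddle point.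

Now we open the calculation and follow the atoms. C1-H3 forms, and Rh3-H3 and Rh3-C1 pass into an agostic contact. Rh3-H3 is 1.57 Å before the step, 1.62 Å in the transition state and 1.84 Å after the step. The forecast of 1.68 Å for Rh3-H3 in the transition state ended up 0.06 Å too long. Rh3-C1 comes to 2.24 Å in the transition state, against 2.26 Å before the step and 2.31 Å after the step. At the transition state C4-C1 reads 1.42 Å; it is 1.38 Å before the step and 1.49 Å after the step. The angle C4-Rh3-H3 is about 100° before the step, about 85° at the saddle point and 70° after the step. After the step C1-H3 is 1.19 Å. No length is given for C1-H3 at the saddle point, where the method is less certain. We glance at the rest of the metal's grip. At the transition state Rh3-C4 is 2.14 Å, after the step 2.06 Å. Rh3-P6 runs from 2.37 Å through 2.32 Å at the transition state to 2.23 Å. Rh3-P2 reads 2.31 Å at the transition state, against 2.27 Å before the step and 2.36 Å after the step.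

OrbMol v2 was fitted to ωB97M-V/def2-TZVPD; a small network trained at that level on like steps corrected the electronic energies. We turn to the energies. Barriers count from the first minimum, as gas-phase electronic energy. We read a 2.6 kcal/mol barrier. The barrier comes from a single starting conformer. On the barrier the forecaster said 7.0 kcal/mol, which is 4.4 kcal/mol too high. We also write down 5.2 kcal/mol for the reverse step. The second minimum sits 2.6 kcal/mol below the first. On the end minus the start the forecaster gave -12.0 kcal/mol, which is 9.4 kcal/mol too low. One barrier of the step, forward or back, lies near the method's error. Zero-point energy is left out of the electronic energies, while a hydrogen moves in this step. Forms with the ligands rearranged were not computed. The earlier and later steps of the cycle were left out.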